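Both reactants are six-membered cyclic esters, `COc1ccc([C:1]2=[CH:5][CH2:4][O:9][C:7](=O)[CH2:6]2)cc1` and `O=[C:7]1[CH2:6][CH:1]=[CH:5][CH2:4][O:9]1`, and they differ in one group. In each ring the carbonyl carbon C7 is bonded to C6 and to the ring oxygen O9, O9 to C4, C4 to C5, and C5 by a double bond to C1, which closes the ring through C6. The group on C1 is 4-methoxyphenyl in one member and hydrogen in the other. In the step, C6-C7 and C4-O9 break, carbon dioxide leaves, and a diene remains. C6-C1, C5-C4 and C7-O9 each rise to a double bond, while C1-C5 drops to a single bond. The varied group stands directly on a reacting atom, one whose two ring bonds both change order, with C5 and C6 as the atoms next to it.

The forecaster reasoned that benzylic, cation-like character would concentrate at C1 with the loosening of C4-O9. The forecaster thought that the 4-methoxyphenyl ring would delocalize that positive charge through its pi system. It reasoned that conjugation already present in the reactant would limit the net gain. The forecaster judged that the transition state would still gain more delocalization than the reactant. The forecaster expected the 4-methoxyphenyl member to have the lower barrier and guessed a size for the gap.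

Energies are given in electronic energy at ωB97M-V/def2-TZVP//B3LYP-D3(BJ)/def2-SVP in the gas phase, unless something else is named, and a barrier is counted from the reactant at its lowest located minimum. The blind forecast that the 4-methoxyphenyl member would have the lower barrier holds: the barrier in electronic energy above the reactant at its lowest located minimum at ωB97M-V/def2-TZVP//B3LYP-D3(BJ)/def2-SVP in the gas phase for the hydrogen member, 45.4 kcal/mol, is higher than that for the 4-methoxyphenyl member, 41.0 kcal/mol. On the size of the gap, the blind forecast of 2.5 kcal/mol for the gap by which the 4-methoxyphenyl member would lie below the other, both barriers taken in electronic energy above the reactant at its lowest located minimum at ωB97M-V/def2-TZVP//B3LYP-D3(BJ)/def2-SVP in the gas phase, came out 1.9 kcal/mol too small, which counts as a hit. In the calculation, the barrier in electronic energy above the reactant at its lowest located minimum at ωB97M-V/def2-TZVP//B3LYP-D3(BJ)/def2-SVP in the gas phase of the 4-methoxyphenyl member lies 4.4 kcal/mol below that of the hydrogen member. The barrier in electronic energy above the reactant at its lowest located minimum at B3LYP-D3(BJ)/def2-SVP in the gas phase for the 4-methoxyphenyl member, 35.4 kcal/mol, is lower than that for the hydrogen member, 40.3 kcal/mol.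

Each member's transition state can now be read bond by bond. The bond orders are of Wiberg's kind, in the IAO basis and the charges are IAO charges, at B3LYP-D3(BJ)/def2-SVP. The group stands on C1, and C6 is next to it. The next bond to ask about is C6-C7. The share of its change in bond order that C6-C7 has made at the transition state of the hydrogen member, 38%, is larger than that at the transition state of the 4-methoxyphenyl member, 27%. The other breaking bond is C4-O9, at the ring oxygen. At the transition state of the 4-methoxyphenyl member, C4-O9 is further along than C6-C7, and at the transition state of the hydrogen member, C4-O9 is further along than C6-C7. Several further quantities can be set side by side for the two members. The two members are about the same in the share of its change in bond order that C4-O9 has made, the charge on C6, the charge on C4 and the charge on C7, all at the transition state. At the ring oxygen, the charge on O9 at the transition state of the 4-methoxyphenyl member, -0.46 e, is more negative than that at the transition state of the hydrogen member, -0.42 e. On the place of the saddle point along the path, the transition state is central in both members. Where the step ends, with carbon dioxide and the diene apart, the reaction energy in electronic energy between the separate, relaxed molecules of the two sides at ωB97M-V/def2-TZVP//B3LYP-D3(BJ)/def2-SVP in the gas phase for the 4-methoxyphenyl member, 3.1 kcal/mol, is higher than that for the hydrogen member, 1.0 kcal/mol.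

Does the share of change in C6-C7 go along with the barrier here?

In this pair the lower barrier in electronic energy above the reactant at its lowest located minimum at ωB97M-V/def2-TZVP//B3LYP-D3(BJ)/def2-SVP in the gas phase goes with the smaller share of its change in bond order that C6-C7 has made at the transition state.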